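Look first at the groups on the reacting atoms in `c1ccc([C:9]#[N+:4][N-:2][C:5](c2ccoc2)=[O:8])cc1>>c1ccc(-[c:9]2[o:8][c:5](-c3ccoc3)[n:2][n:4]2)cc1`. A phenyl ring sits on C9, and C9 is the carbon end of a triple bond to N4. A furan ring sits on C5, joined through its carbon next but one to the furan oxygen, and C5 also carries the carbonyl oxygen O8. Between these two carbons you see two nitrogens, N4 and N2, bonded to each other.

The step drawn here, read from left to right, is a ring closure of an N-acyl nitrile imine to a 1,3,4-oxadiazole.

What are the charges as drawn? N4 carries a formal plus and N2 a formal minus, and the molecule as a whole is neutral. N2 has no hydrogen on it; its two neighbours are N4 and C5.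

Which atoms have to meet? Walk along the chain from C9 through N4, N2 and C5 to O8. Its two ends are C9 and O8, and C9-O8 forms. Does any bond break? As drawn, none does, but three bonds change their order. C5-O8, the carbonyl double bond, drops to a single bond. N2-C5, a single bond in the reactant, rises to a double bond. C9-N4, the triple bond, drops to a double bond.

What is new in the product? You now have a five-membered ring of two carbons, two nitrogens and one oxygen, with no formal charges left. C9 bears the phenyl ring, O8 and N4, and C5 bears the furan ring, O8 and N2.

Barriers from the reactant at its lowest located minimum, in electronic energy, in the gas phase, on geometries optimised at B3LYP-D3(BJ)/def2-SVP.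

8.5 kcal/mol at M06-2X/def2-TZVP, 5.2 kcal/mol at ωB97M-V/def2-TZVP: this step's barrier moves by -3.3 kcal/mol between the two.

Its class, 49 steps computed alike, has a median of -3.3 kcal/mol for that change, with eight of ten from -3.6 kcal/mol to -3.2 kcal/mol: this step lies inside that span.

What to allow for on a next step of this class computed alike: 0.3 kcal/mol around the barrier at M06-2X/def2-TZVP with the class's median added, as in eight of ten or more of these steps.

On this step itself 8.5 kcal/mol with the median added gives 5.2 kcal/mol, 0.0 kcal/mol from the 5.2 kcal/mol at ωB97M-V/def2-TZVP: within that allowance; with nothing added the two barriers lie 3.3 kcal/mol apart; this step is itself among the 49 steps counted.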